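`FC(F)(F)C[C@@:2]1([Cl:5])[N:4]=[N:6]1`

The bonds to watch, C2-N4 and C2-N6, stand in the reaction as drawn: `FC(F)(F)C[C@@:2]1([Cl:5])[N:4]=[N:6]1>>FC(F)(F)C[C:2][Cl:5].[N:4]#[N:6]`. As drawn, from left to right, this step is a loss of dinitrogen from a diazirine to a carbene. The reactant holds a three-membered ring of C2, N4 and N6, with a double bond between the two nitrogens. Outside the ring, C2 carries chlorine, Cl5, and a methylene carbon that bears the trifluoromethyl group. No atom in the drawing has a formal charge. C2-N4 and C2-N6 both break, and no bond has to be made between atoms that start apart. N4-N6 rises to a triple bond, and those two atoms leave as the dinitrogen molecule. In the carbene, C2 has two neighbours, Cl5 and the methylene carbon. One level serves throughout, B3LYP-D3(BJ)/def2-SVP, and the energies are electronic; every barrier is taken from the reactant at its lowest located minimum; the structures are the gas-phase ones throughout, and a solvent model is laid on them in single-point calculations. From a conductor-like polarizable continuum model of acetonitrile to the SMD (solvation model based on density) continuum model of acetonitrile this step's barrier goes from 35.0 kcal/mol to 35.7 kcal/mol; that makes a shift of +0.7 kcal/mol. In the class as counted, 105 steps, eight of ten shifts lie from +0.1 kcal/mol to +1.0 kcal/mol, around a median of +0.6 kcal/mol; this step is one of the counted; it lies within that span. Should a further step of the class come up, to get the barrier in the SMD model of acetonitrile, add 0.6 kcal/mol to the one in the conductor-like model of acetonitrile, plus or minus 0.5 kcal/mol (so far does the span reach from its median); the margin tells how well the one model's barrier can stand in for the other's, nothing on either model's accuracy; with 0.5 kcal/mol of margin on 0.6 kcal/mol, eight cases of ten share the sign of the shift, while its size runs from +0.1 kcal/mol to +1.0 kcal/mol. For the step at hand, 35.0 kcal/mol plus 0.6 kcal/mol gives 35.6 kcal/mol, and the calculation in the SMD model of acetonitrile has 35.7 kcal/mol, so that 0.1 kcal/mol lies between the two, inside the margin; had nothing been added, 0.7 kcal/mol would lie between the two.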